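Notes on one azide and one alkyne. Reactant end of the path, no bond changed yet: the azide `N#Cc1cccc(N=[N+]=[N-])c1` and the alkyne `C#CC(C)=O`. The whole step as drawn is `N#Cc1cccc([N:7]=[N+:5]=[N-:1])c1.CC(=O)[C:3]#[CH:6]>>CC(=O)[c:3]1[n:7](-c2cccc(C#N)c2)[n:5][n:1][cH:6]1`.

The step drawn here, read from left to right, is a 1,3-dipolar cycloaddition of an azide to an alkyne.

In the azide the chain runs N7, N5, N1: N7 carries the benzene ring with its cyano group, N5 bears the formal plus charge and N1 the formal minus charge. In the alkyne, C3 carries the acetyl group and C6 carries the hydrogen. Two bonds form, N7-C3 and N1-C6. The drawing pairs the nitrogen that bears the benzene ring with the carbon that bears the acetyl group, so those two groups end up on neighbouring ring atoms. C3-C6 is drawn triple in the alkyne and N5-N1 double in the azide; both stand in the ring of the product. That ring has five members, three nitrogens and two carbons, and the product is drawn with no formal charges. The hydrogen on C6 stays on C6 in the product. The acetyl group and the cyano group take no part in the bonds drawn as changing.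

Conventions for what comes next: the setting, unless another is named: electronic energy, B3LYP-D3(BJ)/def2-SVP, the gas phase, with a barrier measured from the complex of the two partners. Also, bond orders are Wiberg bond orders in the IAO basis.

The atoms to watch on the climb are N7 with C3 and N1 with C6. At 26% of the stretch of the path in which the bonds change, the electronic energy at B3LYP-D3(BJ)/def2-SVP in the gas phase is 18.4 kcal/mol above the complex of the two partners, with N7-C3 at 2.30 Å (bond order 0.20), N1-C6 at 2.15 Å (0.27).

How high is the climb? The climb comes out as an 18.7 kcal/mol barrier at B3LYP-D3(BJ)/def2-SVP in the gas phase, in electronic energy, above the complex of the two partners. Next to it stands a 23.2 kcal/mol barrier at ωB97M-V/def2-TZVP//B3LYP-D3(BJ)/def2-SVP in the gas phase, in electronic energy, above the complex of the two partners.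

Where does the transition state lie? The transition state lies at 31% of the stretch of the path in which the bonds change. How far have the bond changes come there? Judged by how far the bond changes have come at the transition state, 22% on average (under 40% early, over 60% late), the transition state is early; the per cent of the stretch says where it lies on the way, which is another measure. The path has a single stage.

Now N7-C3 and N1-C6 again, on the product side of the transition state. At 98% of the stretch of the path in which the bonds change, the electronic energy at B3LYP-D3(BJ)/def2-SVP in the gas phase is 47.5 kcal/mol below the complex of the two partners, with N7-C3 at 1.49 Å (bond order 1.12), N1-C6 at 1.37 Å (1.31). From the point at 98% of that stretch the energy has 17.1 kcal/mol yet to fall to the minimum at the product end of the path. For the whole path the calculation gives a -64.6 kcal/mol reaction energy at B3LYP-D3(BJ)/def2-SVP in the gas phase, in electronic energy, between the minima at the two ends of the path.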